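What the forecaster had in front of it were the drawn structures, the list of bonds that change, and the method and medium to be used. It had no geometry, no energy and no population analysis. The reaction as drawn is `[C-:6]#[O+:1].C#C[C:2](=C)[OH:3]>>C#C[C:2](=C)[C:6](=[O:1])[OH:3]`. Read off the structures, partner A is `[C-:6]#[O+:1]`, which bears O1 and C6, and partner B is `C#C[C:2](=C)[OH:3]`, which bears C2 and O3. Carbon monoxide contributes one carbon, C6, and that carbon ends up between C2 and the hydroxyl oxygen O3. C6-C2 forms, C6-O3 forms, and C2-O3 breaks. The hydroxyl hydrogen stays on O3 on both sides of the arrow, and C2 keeps its ethynyl group and its methylene group. The product is the carboxylic acid `C#CC(=C)C(=O)O`.

The forecaster pictured a three-centre arrangement of C2, O3 and C6. It reasoned that C6 would have to act as a nucleophile toward C2 and as an electrophile toward O3 in one and the same event. It thought that the bond to be broken would be a strong one, since it joins oxygen to an unsaturated carbon and the oxygen lone pair should be shared with the vinyl unit. The forecaster argued that nothing in the two molecules would ease such an insertion, so it expected the barrier to be very high. The forecaster assumed that the ethynyl and methylene groups would stabilise C2 only slightly as its bond to oxygen stretched. For the geometry, it reasoned that C6 should already be close to both of its new neighbours. The forecaster expected the contact to C2 to be appreciably longer than in the product, and it expected the contact to O3 to be the shorter of the two, since carbon-oxygen bonds would be the shorter kind. Weighing bond formation against contacts that should still be stretched, the forecaster judged the transition state to be central.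

The geometry of the optimised saddle point comes first. Its ring is made of three of the four labelled atoms, C6, C2 and O3, with O1 outside it, and the structure has a single imaginary frequency of 686i cm-1. For the carbon-carbon contact the optimised structure has C6-C2 measuring 1.55 Å at the transition state, against C6-C2 measuring 1.51 Å at the product end of the path. The blind forecast of 2.02 Å for C6-C2 at the transition state was 0.47 Å too long. The contact between the incoming carbon and the hydroxyl oxygen appears as C6-O3 measuring 1.87 Å, to be set beside C6-O3 measuring 1.34 Å at the product end of the path. On this second distance, the blind forecast of 1.85 Å for C6-O3 at the transition state was 0.02 Å too short, which counts as a hit. The bond that opens is found as C2-O3 measuring 1.70 Å, starting from C2-O3 measuring 1.36 Å at the reactant end of the path.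

Lengths alone leave open how much bonding each contact carries. A convention is needed here: by bond order is meant the Wiberg bond order in the IAO basis, by charge the IAO charge, at B3LYP-D3(BJ)/def2-SVP. In these terms, C6-C2 has covered 88% of the way to its product bond order at the transition state, while C6-O3 has covered 41% of the way to its product bond order. For the breaking bond, C2-O3 has covered 53% of the way to its product bond order. Across the set, the three forming and breaking bonds have made 61% of their change in bond order on average. As to where the saddle point lies on the path, the blind forecast that the transition state would be central does not hold: the saddle point is late. The motion along the imaginary mode is distributed in its own way: C2-O3 makes up 60% of the stretching of the three forming and breaking bonds in the imaginary mode, and C6-C2 makes up 14% of the stretching of the three forming and breaking bonds in the imaginary mode.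

The remaining question is how high the saddle point lies, and for it the energy convention has to be fixed: what follows is electronic energy at M06-2X/def2-TZVP on geometries from B3LYP-D3(BJ)/def2-SVP in the gas phase wherever nothing else is named, with each barrier counted from the complex of the two partners. One decomposition is available from the separated molecules: the 0.7 kcal/mol of electronic energy to distort partner A, the 46.1 kcal/mol of electronic energy to distort partner B and the electronic interaction energy of 18.0 kcal/mol between them add up to the barrier of 64.8 kcal/mol in electronic energy above the separated molecules at B3LYP-D3(BJ)/def2-SVP in the gas phase. The whole step closes with a -22.8 kcal/mol reaction energy in electronic energy between the minima at the two ends of the path at M06-2X/def2-TZVP//B3LYP-D3(BJ)/def2-SVP in the gas phase. Counted from the complex, the calculation arrives at a barrier in electronic energy above the complex of the two partners at M06-2X/def2-TZVP//B3LYP-D3(BJ)/def2-SVP in the gas phase that comes to 75.9 kcal/mol. Regarding that height, the blind forecast of 62.0 kcal/mol for the barrier in electronic energy above the complex of the two partners at M06-2X/def2-TZVP//B3LYP-D3(BJ)/def2-SVP in the gas phase was 13.9 kcal/mol too low.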